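I start at the reactant end, with every bond still as drawn. The molecule is `C/[CH:2]=[C:4](N)\[C:7](O)=[C:8](/N)O`. I read it as a chain of four carbons that matter. C2 is the end that carries the methyl group and one hydrogen. C2 is double-bonded to C4, and C4 carries an amino group. C4 is single-bonded to C7, and C7 carries a hydroxyl group. C7 is double-bonded to C8, and C8 carries an amino group and a hydroxyl group. So I have two double bonds joined by one single bond.

Now the product, `C[C@@H:2]1[C@:8](N)(O)[C:7](O)=[C:4]1N`. C2 and C8 are bonded to each other there. That closes a ring of four atoms: C2, C4, C7, C8. I go through the bonds one at a time. C8-C2 forms. C4-C2 drops to a single bond. C7-C8 drops to a single bond. C7-C4 rises to a double bond. Four bonds change, and only one is new. Both C2 and C8 end up with four different neighbours in the ring.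

What do I want to know? How long is the gap between the chain ends at the start of the stretch in which the bonds change? What does the energy stand at there? Where on that stretch does the transition state lie? How high is the barrier? Do the four bonds change in one go or in separate phases?

I fix my conventions, then walk. On energies, what follows is electronic energy at B3LYP-D3(BJ)/def2-SVP in the gas phase wherever nothing else is named, with each barrier counted from the minimum at the reactant end of the path. On bonding, bond orders are Wiberg bond orders in the IAO basis.

I look at the two chain ends at the opening of the stretch. The calculation gives this much: 1% into the stretch of the path in which the bonds change, the electronic energy at B3LYP-D3(BJ)/def2-SVP in the gas phase stands at 28.2 kcal/mol above the minimum at the reactant end of the path; C8-C2 is 2.74 Å long (bond order 0.10).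

Next I want the top of the profile. I keep my eye on the same pair of atoms, C2 and C8. By the calculation, 51% into that stretch the energy stands at 42.0 kcal/mol; C8-C2 is 2.28 Å long (bond order 0.41).

Is that point the saddle? According to the calculation, the transition state comes at 51% of the stretch of the path in which the bonds change. And judged by how far the bond changes have come, the transition state is central.

How far along is the new bond itself when it crosses the middle of its own change? In the calculation, C8-C2 reaches half of its change at 56% of the stretch of the path in which the bonds change.

Now the question of sequence among the four bonds. The calculation finds that along the path the bonds change in one stage.

That leaves the height. For the ring closure the calculation gives a barrier of 42.0 kcal/mol in electronic energy above the minimum at the reactant end of the path at B3LYP-D3(BJ)/def2-SVP in the gas phase. On the same geometries the calculation also gives a barrier of 43.4 kcal/mol in electronic energy above the minimum at the reactant end of the path at ωB97M-V/def2-TZVP//B3LYP-D3(BJ)/def2-SVP in the gas phase.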